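`CO[C@H]1[C@H](C=O)[C@@H:2]2[CH:9]=[N:8][C@H:4]1[N:3]=[N:5]2`

The reactant is a bridged bicycle with C2 and C4 as bridgeheads, and three bridges of two atoms join them. One bridge holds N3 and N5, one holds C9 and N8, and the third holds two substituted carbons: the carbon bonded to C2 carries a formyl group, and the carbon bonded to C4 carries a methoxy group. The step as drawn is `CO[C@H]1[C@H](C=O)[C@@H:2]2[CH:9]=[N:8][C@H:4]1[N:3]=[N:5]2>>CO[C@H]1[C@H](C=O)[CH:2]=[CH:9][N:8]=[CH:4]1.[N:5]#[N:3]`. As drawn, from left to right, this step is a retro-Diels-Alder loss of dinitrogen from the bridged adduct of an azine and an alkene or allene. C2-N5 breaks and N3-C4 breaks, which releases dinitrogen and leaves a six-membered ring made of C2, C9, N8, C4 and the two substituted carbons. In the drawn product, N5-N3 rises to a triple bond, C2-C9 rises to a double bond, C4-N8 rises to a double bond, and N8-C9 drops to a single bond.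

How high does the saddle point of this step stand, and how far does that number differ from level to level? The saddle point and the minima on both sides were optimised at B3LYP-D3(BJ)/def2-SVP, and each other level is a single point on those geometries. Here the level is B3LYP-D3(BJ)/def2-SVP in the gas phase, energies are told in electronic energy and a barrier is measured from the reactant at its lowest located minimum, save where something else is named.

Two of the other levels share a functional and differ in basis set, and the third brings a functional and a basis set of its own. What does each change of level do to the barrier? For the first of the pair, in electronic energy in the gas phase, the change from B3LYP-D3(BJ)/def2-SVP to M06-2X/6-311+G(d,p)//B3LYP-D3(BJ)/def2-SVP raises the barrier, counted from the reactant at its lowest located minimum, by 2.4 kcal/mol. For its partner, in electronic energy in the gas phase, the change from B3LYP-D3(BJ)/def2-SVP to M06-2X/6-31G(d)//B3LYP-D3(BJ)/def2-SVP raises the barrier, counted from the reactant at its lowest located minimum, by 2.6 kcal/mol. For the third level, in electronic energy in the gas phase, the change from B3LYP-D3(BJ)/def2-SVP to ωB97X-D/def2-TZVP//B3LYP-D3(BJ)/def2-SVP raises the barrier, counted from the reactant at its lowest located minimum, by 3.7 kcal/mol.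

Which barrier then stands at each level? The geometry's own level gives a 7.5 kcal/mol barrier in electronic energy above the reactant at its lowest located minimum at B3LYP-D3(BJ)/def2-SVP in the gas phase. The first of the pair has a 9.9 kcal/mol barrier in electronic energy above the reactant at its lowest located minimum at M06-2X/6-311+G(d,p)//B3LYP-D3(BJ)/def2-SVP in the gas phase. Its partner has a 10.1 kcal/mol barrier in electronic energy above the reactant at its lowest located minimum at M06-2X/6-31G(d)//B3LYP-D3(BJ)/def2-SVP in the gas phase. The third level has an 11.2 kcal/mol barrier in electronic energy above the reactant at its lowest located minimum at ωB97X-D/def2-TZVP//B3LYP-D3(BJ)/def2-SVP in the gas phase.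

What energy separates the bridged reactant from dinitrogen and the six-membered ring, level by level? The geometry's own level gives a reaction energy of -29.6 kcal/mol in electronic energy between the separate, relaxed molecules of the two sides at B3LYP-D3(BJ)/def2-SVP in the gas phase. The first of the pair has a reaction energy of -33.1 kcal/mol in electronic energy between the separate, relaxed molecules of the two sides at M06-2X/6-311+G(d,p)//B3LYP-D3(BJ)/def2-SVP in the gas phase. Its partner has a reaction energy of -28.8 kcal/mol in electronic energy between the separate, relaxed molecules of the two sides at M06-2X/6-31G(d)//B3LYP-D3(BJ)/def2-SVP in the gas phase. The third level has a reaction energy of -32.9 kcal/mol in electronic energy between the separate, relaxed molecules of the two sides at ωB97X-D/def2-TZVP//B3LYP-D3(BJ)/def2-SVP in the gas phase.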